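A: Reading `C/[CH:8]=[CH:7]/[CH2:2][O:5]/[CH:9]=[CH:4]\CO>>C[C@@H:8]([CH:7]=[CH2:2])[C@H:4](CO)[CH:9]=[O:5]` from the left, a methyl group stands on C8 and a hydroxymethyl group stands on C4. Both are alkene carbons, and each is the end of its alkene.

B: What links the two alkenes?

A: One ether oxygen, O5. On one side it is bonded to the methylene carbon C2, and C2 is bonded to C7, which is double-bonded to C8. On the other side it is bonded to C9, which is double-bonded to C4.

B: So this is an allyl vinyl ether, and the chain C4, C9, O5, C2, C7, C8 has six atoms. Which of them join?

A: The two ends of the chain, the carbons with the substituents. On the right of the arrow C4-C8 is a new bond and O5-C2 is lost, so the chain is cut in its middle and its ends are joined.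

B: And the double bonds?

A: They shift along the chain. C9-O5 rises to a double bond and C4-C9 drops to a single bond, so that end becomes an aldehyde. C2-C7 rises to a double bond and C7-C8 drops to a single bond, so the other end becomes a vinyl group.

B: What do C4 and C8 carry now?

A: C8 carries the methyl group, the vinyl group, a hydrogen and C4. C4 carries the hydroxymethyl group, the aldehyde carbon C9, a hydrogen and C8. Both are stereocentres as drawn. Neither substituent changes a bond of its own.

B: And at the saddle point?

A: There the reacting atoms form a ring of six atoms, in a chair.

B: How high is the barrier to reach it?

A: Each number in a solvent rests on single points at the gas-phase geometries, in electronic energy at B3LYP-D3(BJ)/def2-SVP, and is set against the gas phase; the barrier is counted from the minimum at the reactant end of the path; up to 0.5 kcal/mol counts as about the same. The calculation finds a barrier of 22.5 kcal/mol in the gas phase.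

B: With the conductor-like model, acetonitrile lowers the barrier by 0.7 kcal/mol; toluene lowers it by 0.3 kcal/mol: the second counts as about the same as in the gas phase.

A: With SMD, acetonitrile lowers the barrier by 0.3 kcal/mol; toluene leaves it unchanged to the tenth of a kcal/mol: both count as about the same as in the gas phase.

B: For each solvent the two continuum models, the conductor-like one and SMD, give barriers within 0.5 kcal/mol of each other.

A: Charges are IAO charges.

B: The labelled atoms are C2, C4, O5, C7, C8 and C9 of the chain as drawn, where C4-C8 forms, O5-C2 breaks, C9-O5 and C2-C7 rise to double bonds, and C4-C9 and C7-C8 drop to single bonds.

A: At the transition state the labelled atoms bear 0.19 e more charge, signs aside, than at the reactant end of the path. Take 100 steps computed alike whose labelled atoms bear over 0.10 e more charge, signs aside, at the transition state: acetonitrile in the conductor-like model lowers the barrier in 64 of them, leaves it about the same in 21 and raises it in 15; this step is among the 64 with the lower barrier; in SMD acetonitrile leaves this step's barrier about the same.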